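`c1cccc(/C=C2/C(=O)/C(=C/c3c(F)cccc3)CN([C:7]([C@@H:8]3[CH2:2][CH2:6][CH2:5][CH2:3][C@@H:4]3[C:1](=O)O)=O)C2)c1F`

The ring C8-C2-C6-C5-C3-C4 is the part that moves, and you asked what it costs that ring to leave its chair. Here is the molecule: `c1cccc(/C=C2/C(=O)/C(=C/c3c(F)cccc3)CN([C:7]([C@@H:8]3[CH2:2][CH2:6][CH2:5][CH2:3][C@@H:4]3[C:1](=O)O)=O)C2)c1F`

Read the ring off the drawing. C8 carries the amide carbon C7, whose nitrogen belongs to another ring, a piperidinone with a fluorobenzylidene arm on each flank. C4, bonded to C8, carries the acid carbon C1.

No bond forms or breaks: this is a cyclohexane ring moving out of its chair. C7 on C8 is axial and C1 on C4 is equatorial in the starting chair. The neural network potential OrbMol v2 produced structures and energies. The two minima are a chair and a twist-boat. The path starts from this chair, which need not be the lower one.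

The forecaster took plain cyclohexane as the baseline and reasoned that this ring began a little raised, as the axial amide carbon C7 pressed against the axial hydrogens on C6 and C3, and that leaving the chair relieved this and trimmed both the barrier and the end energy. The forecaster also reckoned that the twist-boat let C7 swing to a sideways, pseudo-equatorial place while C1 stayed roughly equatorial, which pulled the end energy down further. The forecaster then supposed that the acid hydroxyl on C1 probably bonded to the amide oxygen on C7, forming a hydrogen-bonded loop that needed a gauche relation about the C8-C4 bond. The forecaster judged that the twist-boat kept this contact, but that flattening at the top strained it unless the flattening happened away from that bond, around C2, C6, C5 and C3, and that the stretched hydrogen bond added a little barrier back. The forecaster took the amide and the piperidinone with its arms for spectators that only rotated slightly. The forecaster settled on a barrier just under the parent ring's and an end form a little less destabilised than the parent's.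

Now take the calculated path in order. Counting starts at the starting form, in gas-phase electronic energy. The ring passes a saddle point 10.6 kcal/mol above the start. A single starting conformer lies behind the barrier. For the barrier the forecast came to 10.0 kcal/mol, 0.6 kcal/mol too low. The potential was built to copy ωB97M-V/def2-TZVPD. Counted from the start, the final form is 4.4 kcal/mol higher. The guess of 4.5 kcal/mol for end minus start came out 0.1 kcal/mol too high. The twist-boat sits behind a barrier of 6.2 kcal/mol for the way back. Follow the shape of the ring along the path: the ring's puckering amplitude goes from 0.55 Å in the chair to 0.58 Å at the top and to 0.79 Å in the twist-boat. The step ends before the opposite chair, which was not computed.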